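`C[C:5]1(C)[C:6](=O)[CH2:3][CH2:9]1`

Two bonds have to break here, C5-C6 and C9-C3, and both of them belong to the same four-membered ring. The starting ketone is `C[C:5]1(C)[C:6](=O)[CH2:3][CH2:9]1`. Going round that ring, C5 is the carbon that carries the two methyl groups, C6 is the carbonyl carbon next to it, C3 is the methylene group on the other side of the carbonyl, and C9 is the methylene group that links C3 back to C5. The two breaking bonds lie opposite each other in the ring, so cutting both splits the ring into two pieces of two ring atoms each. The other two ring bonds stay and are drawn differently at the end. C5-C9 rises to a double bond in the alkene `C[C:5](C)=[CH2:9]`. C3-C6 rises to a double bond in the second fragment, `O=[C:6]=[CH2:3]`, where C6 keeps its oxygen. All four reacting atoms are the ring atoms themselves, and the transition state is a ring of four atoms.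

A chemist who draws this cleavage has several things to ask. Do the two ring bonds give way as a pair, or one and then the other? Where do the atoms stand at different places on the way, and what does each place cost in energy? How high is the top?

Two conventions are needed for the walk along the path. For the energies, what follows is electronic energy at B3LYP-D3(BJ)/def2-SVP in the gas phase wherever nothing else is named, with each barrier counted from the minimum at the reactant end of the path. For the bonds, by bond order is meant the Wiberg bond order in the IAO basis.

The place to look near the reactant end is the pair of breaking bonds, one beside the carbonyl carbon and one between the two methylene groups. The calculation finds that 26% into the stretch of the path in which the bonds change, the electronic energy at B3LYP-D3(BJ)/def2-SVP in the gas phase stands at 40.5 kcal/mol above the minimum at the reactant end of the path; C5-C6 is 1.58 Å long (bond order 0.86), C9-C3 is 2.16 Å long (0.74).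

On the question of sequence, the calculation finds that along the path C9-C3 changes before C5-C6.

Next comes the location of the top. According to the calculation, the transition state lies at 53% of the stretch of the path in which the bonds change.

How high is that top? The calculation gives a 52.5 kcal/mol barrier in electronic energy above the minimum at the reactant end of the path at B3LYP-D3(BJ)/def2-SVP in the gas phase. With the same geometries and the second method, the calculation gives a 57.1 kcal/mol barrier in electronic energy above the minimum at the reactant end of the path at ωB97M-V/def2-TZVP//B3LYP-D3(BJ)/def2-SVP in the gas phase.

What remains is the product end of the stretch. The things to look at there are the same two distances, now the gaps between the alkene fragment and the fragment that holds the carbonyl group, and the energy that the pair of fragments still carries. At that end the calculation finds that 99% into the stretch of the path in which the bonds change, the electronic energy at B3LYP-D3(BJ)/def2-SVP in the gas phase stands at 33.3 kcal/mol above the minimum at the reactant end of the path; C5-C6 is 2.42 Å long (bond order 0.08), C9-C3 is 2.78 Å long (0.02).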